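`c1ccc([C:3]#[N+:6][S-:1])cc1.c1coc([CH:8]=[CH2:9])c1`

Question: how high is the barrier of this step, and how does the number depend on the way it is quoted?

The bonds to be made are C3-C8 and S1-C9, in `c1ccc([C:3]#[N+:6][S-:1])cc1.c1coc([CH:8]=[CH2:9])c1>>c1ccc([C:3]2=[N:6][S:1][CH2:9][C@H:8]2c2ccco2)cc1`. No bond is broken outright as drawn: C8-C9 drops to a single bond, and C3-N6 is drawn triple on the left and double on the right. On the left, N6 carries a formal positive charge and S1 a formal negative charge; C3 bears the phenyl ring, C8 bears the furan ring, and C9 is the methylene end of the alkene. The new ring of the product has five members. The step drawn here, read from left to right, is a 1,3-dipolar cycloaddition of a nitrile sulfide to an alkene.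

What is the height of the saddle point, and what becomes of that height under another kind of energy or another level? A height needs a convention. What follows is electronic energy at ωB97M-V/def2-TZVP on geometries from B3LYP-D3(BJ)/def2-SVP in the gas phase, with each barrier counted from the separated molecules, wherever nothing else is named. The calculation gives the step a barrier of 8.4 kcal/mol at ωB97M-V/def2-TZVP//B3LYP-D3(BJ)/def2-SVP in the gas phase, in electronic energy, above the separated molecules.

Now the kinds of energy, one at a time. With the zero-point term, the step has a barrier of 9.1 kcal/mol at ωB97M-V/def2-TZVP//B3LYP-D3(BJ)/def2-SVP in the gas phase, in electronic energy with zero-point energy, above the separated molecules. Enthalpy comes next, with a barrier of 8.7 kcal/mol at ωB97M-V/def2-TZVP//B3LYP-D3(BJ)/def2-SVP in the gas phase, in enthalpy, above the separated molecules. The free energy then enters as a barrier of 21.2 kcal/mol at ωB97M-V/def2-TZVP//B3LYP-D3(BJ)/def2-SVP in the gas phase, in free energy (harmonic, 1 atm), above the separated molecules. Treating the low modes apart gives a barrier of 22.5 kcal/mol at ωB97M-V/def2-TZVP//B3LYP-D3(BJ)/def2-SVP in the gas phase, in free energy (low modes after Grimme, 1 atm), above the separated molecules.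

A standard state remains to be chosen. The standard state of a free energy for dissolved species is the reference concentration at which each species is counted. On that reference the harmonic treatment gives a barrier of 19.3 kcal/mol at ωB97M-V/def2-TZVP//B3LYP-D3(BJ)/def2-SVP in the gas phase, in free energy (harmonic, 1 M), above the separated molecules. The treatment of the low modes gives a barrier of 20.6 kcal/mol at ωB97M-V/def2-TZVP//B3LYP-D3(BJ)/def2-SVP in the gas phase, in free energy (low modes after Grimme, 1 M), above the separated molecules.

What do other levels give on the same structures? On the geometries optimised at B3LYP-D3(BJ)/def2-SVP, the saddle point's and those of the minima on both sides, the barrier in electronic energy above the separated molecules in the gas phase comes to 5.7 kcal/mol at B3LYP-D3(BJ)/def2-SVP, 10.8 kcal/mol at M06-2X/def2-TZVP, 4.2 kcal/mol at PBE0-D3(BJ)/def2-SVP, 11.0 kcal/mol at ωB97X-D/def2-TZVP and 8.4 kcal/mol at ωB97M-V/def2-TZVP. Three comparisons take the level of the geometries as their reference. In the first, set against B3LYP-D3(BJ)/def2-SVP, M06-2X/def2-TZVP//B3LYP-D3(BJ)/def2-SVP raises the barrier, counted from the separated molecules, by 5.1 kcal/mol; both barriers are in electronic energy in the gas phase. In the second, set against B3LYP-D3(BJ)/def2-SVP, ωB97X-D/def2-TZVP//B3LYP-D3(BJ)/def2-SVP raises the barrier, counted from the separated molecules, by 5.3 kcal/mol; both barriers are in electronic energy in the gas phase. In the third, set against B3LYP-D3(BJ)/def2-SVP, PBE0-D3(BJ)/def2-SVP//B3LYP-D3(BJ)/def2-SVP lowers the barrier, counted from the separated molecules, by 1.5 kcal/mol; both barriers are in electronic energy in the gas phase.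

Where does the step lead? The step ends with a reaction energy of -40.3 kcal/mol at ωB97M-V/def2-TZVP//B3LYP-D3(BJ)/def2-SVP in the gas phase, in electronic energy, between the minima at the two ends of the path. The calculation also yields a reaction energy of -29.4 kcal/mol at B3LYP-D3(BJ)/def2-SVP in the gas phase, in electronic energy, between the minima at the two ends of the path.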